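The ring of five reacting atoms at the transition state of `C=CC[N+:3](=[CH2:4])[O-:7].C[C:1]#[CH:6]>>C=CC[N:3]1[CH2:4][C:1](C)=[CH:6][O:7]1` runs N3, C4, C1, C6, O7 and back to N3. Three of these atoms come from the nitrone: the methylene carbon C4, the nitrogen N3 that carries the allyl group, and the oxygen O7. The remaining two are the alkyne carbons of propyne: C1, which bears the methyl group, and C6, the terminal carbon, which bears a hydrogen.

As drawn, the nitrone has a positive formal charge on N3 and a negative one on O7. C4 is doubly bonded to N3, O7 is singly bonded to N3, and the alkyne brings the triple bond C1-C6. Reading across to the product, the new carbon-carbon bond C4-C1 forms, and the new bond O7-C6 closes the ring. The methylene carbon thus becomes attached to the alkyne carbon with the methyl group, and the oxygen to the terminal one. C4-N3 drops to a single bond. C1-C6 is drawn as a double bond in the product, with the methyl group still on C1 and the hydrogen still on C6. N3-O7 is drawn as a single bond on both sides of the arrow, and no bond breaks as drawn. The product is a neutral five-membered ring in which nitrogen and oxygen are neighbours. N3 has three single bonds there, to C4, to O7 and to the allyl group, and O7 has two, to N3 and to C6. The carbon-carbon double bond of the allyl group is drawn unchanged throughout.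

How high is the barrier to forming these two bonds?

Energies are electronic, at B3LYP-D3(BJ)/def2-SVP; the barrier is counted from the complex of the two partners; each number in a solvent rests on single points at the gas-phase geometries and is set against the gas phase; 0.5 kcal/mol or less counts as about the same. For this step the calculation finds a barrier of 16.5 kcal/mol in the gas phase. The conductor-like model raises the barrier by 1.8 kcal/mol in acetonitrile and raises it by 1.0 kcal/mol in toluene. SMD raises the barrier by 1.4 kcal/mol in acetonitrile and raises it by 0.8 kcal/mol in toluene. Which of the two continuum models is used, the conductor-like one or SMD, moves the barrier by no more than 0.5 kcal/mol for either solvent. Charges are IAO charges. The labelled atoms are N3, C4 and O7 of the nitrone and C1 and C6 of propyne, and at them C4-C1 and O7-C6 form, C4-N3 drops to a single bond and C1-C6 drops to a double bond. The labelled atoms bear 0.28 e less charge, whatever its sign, at the transition state than at the reactant end of the path. In every 100 of the 7,221 steps computed alike whose labelled atoms bear over 0.10 e less charge, signs aside, at the transition state, acetonitrile in the conductor-like model lowers the barrier in 31, raises it in 32 and leaves it about the same in 37: this step belongs to the 32 with the higher barrier; in SMD acetonitrile raises this step's barrier.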